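`c1cc([C@H:3]2[CH:4]=[CH:6][CH:1]=[CH:9]2)co1`

Look at the bonds that have to change. H3-C3 breaks and H3-C9 forms, and that is the whole of the traffic in atoms: one hydrogen passes from a ring carbon to its neighbour. Here is the step with its labels: `c1cc([C@H:3]2[CH:4]=[CH:6][CH:1]=[CH:9]2)co1>>c1cc([C:3]2=[CH:4][CH:6]=[CH:1][CH2:9]2)co1`.

What does the reactant `[CH:6]1=[CH:4][CH:3](c2ccoc2)[CH:9]=[CH:1]1` look like? It is a five-membered carbon ring in which C3 carries both H3 and the furan ring. C3 is bonded to C4 and to C9, and the double bonds are drawn at C4-C6 and C1-C9. Now follow the redrawing with me. C3-C4 rises to a double bond and C4-C6 drops to a single bond. C6-C1 rises to a double bond and C1-C9 drops to a single bond. In the product `[CH:6]1=[CH:1][CH2:9][C:3](c2ccoc2)=[CH:4]1` the carbon that bears the furan ring is part of a double bond, and C9 has become the methylene position of the ring.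

The saddle point and the minima on both sides of it were optimised at B3LYP-D3(BJ)/def2-SVP. Every other level named below is a single point on those geometries.

So what is open? How high is the barrier for moving H3 across? What do the other levels make of it? And how many kilocalories separate each of them from the geometry's own level?

You need a convention here: the level is B3LYP-D3(BJ)/def2-SVP in the gas phase and the energies are given in electronic energy, unless something else is named; a barrier is counted from the reactant at its lowest located minimum.

Start with the level of the geometries themselves, where the hydrogen shift meets a 23.0 kcal/mol barrier in electronic energy above the reactant at its lowest located minimum at B3LYP-D3(BJ)/def2-SVP in the gas phase. Take away the dispersion term and change the basis set, and the calculation gives a 24.9 kcal/mol barrier in electronic energy above the reactant at its lowest located minimum at B3LYP/6-31G(d)//B3LYP-D3(BJ)/def2-SVP in the gas phase. With the triple-zeta basis you find a 24.3 kcal/mol barrier in electronic energy above the reactant at its lowest located minimum at B3LYP-D3(BJ)/def2-TZVP//B3LYP-D3(BJ)/def2-SVP in the gas phase. And the last level? There the step has a 24.7 kcal/mol barrier in electronic energy above the reactant at its lowest located minimum at ωB97X-D/6-311+G(d,p)//B3LYP-D3(BJ)/def2-SVP in the gas phase.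

Now the reaction energies, in the same order. The starting level yields a -8.1 kcal/mol reaction energy in electronic energy between the separate, relaxed molecules of the two sides at B3LYP-D3(BJ)/def2-SVP in the gas phase. Next comes a -8.6 kcal/mol reaction energy in electronic energy between the separate, relaxed molecules of the two sides at B3LYP/6-31G(d)//B3LYP-D3(BJ)/def2-SVP in the gas phase. After it stands a -7.6 kcal/mol reaction energy in electronic energy between the separate, relaxed molecules of the two sides at B3LYP-D3(BJ)/def2-TZVP//B3LYP-D3(BJ)/def2-SVP in the gas phase. The fourth entry is a -5.8 kcal/mol reaction energy in electronic energy between the separate, relaxed molecules of the two sides at ωB97X-D/6-311+G(d,p)//B3LYP-D3(BJ)/def2-SVP in the gas phase.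

Finally the shifts of the barrier, level by level. Set against B3LYP-D3(BJ)/def2-SVP, B3LYP/6-31G(d)//B3LYP-D3(BJ)/def2-SVP raises the barrier, counted from the reactant at its lowest located minimum, by 1.9 kcal/mol, both in electronic energy in the gas phase. Set against B3LYP-D3(BJ)/def2-SVP, B3LYP-D3(BJ)/def2-TZVP//B3LYP-D3(BJ)/def2-SVP raises the barrier, counted from the reactant at its lowest located minimum, by 1.3 kcal/mol, both in electronic energy in the gas phase. Set against B3LYP-D3(BJ)/def2-SVP, ωB97X-D/6-311+G(d,p)//B3LYP-D3(BJ)/def2-SVP raises the barrier, counted from the reactant at its lowest located minimum, by 1.7 kcal/mol, both in electronic energy in the gas phase.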